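Take the bonds to be made and broken in `[cH:9]1[cH:10][n:6][n:4][cH:1][n:8]1.C/[CH:5]=[CH:2]/C(F)(F)F>>C[C@@H:5]1[C@H:10]2[CH:9]=[N:8][C@H:1]([N:4]=[N:6]2)[C@H:2]1C(F)(F)F`: which are they?

As drawn, from left to right, this step is a Diels-Alder reaction of an azine with an alkene or allene.

C10-C5 and C1-C2 are the two new bonds, and each joins a ring carbon to an alkene carbon. What do you have on the left? Two molecules. One is a six-membered ring of three carbons and three nitrogens, running C9, C10, N6, N4, C1, N8, and each of its carbons carries one hydrogen. The other is an open-chain alkene, drawn trans, with a methyl group on C5 and a trifluoromethyl group on C2. At the reacting atoms, then, you have a hydrogen on each of C10 and C1, and one hydrogen plus one of those groups on each of C5 and C2.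

And on the right? One molecule, a bicycle with C10 and C1 as its bridgeheads, joined by three two-atom bridges: C5-C2, C9-N8 and N6-N4. It is drawn as one stereoisomer, with stereocentres at C5, C10, C1 and C2.

Does any bond break outright? None does as drawn. C5-C2 drops to a single bond. In the old ring, C10-N6, N4-C1, C9-C10 and C1-N8 drop to single bonds, and N6-N4 and C9-N8 rise to double bonds.

Throughout this class two molecules become one; both reaction energies are taken between the separate, relaxed molecules of the two sides, the reactant side's energy being taken off the product side's; everything here is at B3LYP-D3(BJ)/def2-SVP in the gas phase, the geometries and harmonic frequencies too. The correction of this step is +4.2 kcal/mol: its reaction energy is -15.3 kcal/mol in electronic energy and -11.1 kcal/mol with zero-point energy. The correction is a change in zero-point energy, the energy that every vibration keeps even at absolute zero: two molecules end as one, so free motion has turned into further vibrations, and the product side holds more zero-point energy. Taking every class together, over 22,029 computed steps in which two molecules become one, none larger than 28 non-hydrogen atoms, the middle one of the corrections is +4.5 kcal/mol; four in five stay between +3.4 kcal/mol and +5.6 kcal/mol; where no class is known, add 4.5 kcal/mol to the electronic reaction energy and keep a margin of 1.1 kcal/mol. That count is mostly of cycloadditions, though, and a whole class of any kind can lie outside its margin. The 586 steps counted for this class have their median correction at +4.1 kcal/mol, and four in five of the corrections lie between +3.6 kcal/mol and +4.6 kcal/mol; the step told here stands inside that range. With the class known, add 4.1 kcal/mol to a further step's electronic reaction energy to get the one with zero-point energy, with a margin of 0.5 kcal/mol, as far as that range reaches from the median; the margins told here describe the correction's spread, not the reaction energy's accuracy. Here the rule by the count of molecules yields -10.8 kcal/mol and the calculation -11.1 kcal/mol: a gap of 0.3 kcal/mol, inside that rule's margin of 1.1 kcal/mol. The class's rule, worked likewise: -15.3 kcal/mol plus 4.1 kcal/mol gives -11.2 kcal/mol, 0.1 kcal/mol from the computed -11.1 kcal/mol, inside the class's margin of 0.5 kcal/mol; here the class's rule comes nearer.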